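Look at what sits around the reacting atoms in `c12ccnc(c1ccc(-c1cc(C[N:9]3C[C@H](N)CC3)ccc1)c2)O.C[CH2:1][Br:5]>>C[CH2:1][N@+:9]1(Cc2cccc(-c3ccc4c(O)nccc4c3)c2)CC[C@@H](N)C1.[Br-:5]`. The substrate holds a five-membered ring with an amino group on one ring carbon. N9 is the ring nitrogen: both of its ring neighbours are methylene carbons, and a third methylene joins it to a benzene ring. In the bromoethane, C1 is a methylene carbon that carries a methyl group and Br5. What changes between the two sides? N9-C1 forms and C1-Br5 breaks. In the product N9 carries four carbons and a positive charge, and Br5 stands alone as bromide. In kind, the step is an SN2 attack on an alkyl halide by a tertiary amine.

Now, how high does the barrier lie? And when you quote it, which kind of energy do you mean, and counted from where? One convention comes before any number: barriers count from the separate molecules, in gas-phase electronic energy, where nothing else is named. OrbMol v2 (a neural network potential) supplied structures and energies.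

So what do you get for the saddle point? You get a barrier of 24.0 kcal/mol, in electronic energy, above the separated molecules. The path started from a single starting conformer.

Next, change the kind of energy and go over to free energy. The treatment of low modes after Grimme places each vibration's entropy between that of a harmonic oscillator and that of a free rotor, nearer the rotor the softer the vibration, while zero-point energy and enthalpy stay harmonic. The same saddle point now shows a barrier of 38.7 kcal/mol, in free energy (Grimme's treatment of low modes, 298 K, 1 atm), above the separated molecules. Free energy instead of electronic energy raises the barrier measured from the isolated molecules by 14.7 kcal/mol.

And the zero of the count? Two partners offer you two of them. Return to electronic energy and take the second one. Here the step has a barrier of 28.5 kcal/mol, in electronic energy, above the two partners' complex. Counting from the complex of both partners instead of the separated molecules adds 4.5 kcal/mol to the electronic barrier. Keep that zero and go over to free energy once more, and you read a barrier of 31.0 kcal/mol, in free energy, above the two partners' complex. The potential imitates ωB97M-V in def2-TZVPD.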